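Question: for the step `[H]/N=[C:4](\C)[N:8](N)[C:9](N)=[CH2:5]>>[H]/N=[C:4](\C)[CH2:5]/[C:9](N)=[N:8]\N`, what did a forecast from the structures alone say about the transition state and the barrier, and what does the calculation give?

The forecaster thought at once of a shift of the amidine carbon from nitrogen to the terminal carbon of the enamine unit, through a transition state with four atoms in a ring. The drawn structures show the changes. In the reactant `[H]/N=[C:4](\C)[N:8](N)[C:9](N)=[CH2:5]`, N8 bears an amino group and is bonded to both C4 and C9, and C9 is double-bonded to the methylene carbon C5. In the product `[H]/N=[C:4](\C)[CH2:5]/[C:9](N)=[N:8]\N`, the N8-C4 bond is lost and C4-C5 is a new bond. C9-C5 drops to a single bond, and N8-C9 rises to a double bond.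

The forecaster reasoned that migrations through four centres should be costly, with poor orbital overlap. It reasoned that the polar substituents should help. In the forecaster's view C4 would accept electron density, and the amino group on C9 would push density onto C5. The forecaster argued that the lone pair of N8 and its amino group would help N8 to leave C4. It therefore expected a charge-separated transition state and a barrier below that of a pure hydrocarbon shift, though one that would remain high without a solvent. The forecaster judged that trading a carbon-nitrogen single bond for a carbon-carbon single bond should release some energy, so the transition state was expected to be central. Both partial bonds were expected to be long in such a ring.

Now the calculation, geometry ahead of energy. The saddle point has C4-C5 at 2.36 Å and N8-C4 at 2.28 Å at the transition state. For what is said of bond orders and charges, the charges are IAO charges and the bond orders are of Wiberg's kind, in the IAO basis, at B3LYP-D3(BJ)/def2-SVP on the data set's geometries. The two partial bonds appear as C4-C5 with a bond order of 0.22 at the transition state and N8-C4 with a bond order of 0.23. The other two sides of the ring appear as N8-C9 with a bond order of 1.18 and C9-C5 with a bond order of 1.26. On how far each has come: C4-C5 has made 22% of its change in bond order, and N8-C4 has made 80% of its change in bond order. On the two changing bonds: at the transition state, N8-C4 is further along than C4-C5. On their mean: the two forming and breaking bonds have made 51% of their change in bond order on average at the transition state. The calculation also gives a synchronicity of 0.43 at the transition state. The migrating carbon carries a charge of 0.28 e on C4 at the transition state, and its two neighbours in the ring carry a charge of -0.34 e on N8 and a charge of -0.48 e on C5.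

For the energies a convention is needed: what follows is electronic energy at B3LYP-D3/TZVP in the gas phase wherever nothing else is named, with each barrier counted from the reactant as the data set optimised it on its own. The RGD1 data set reports no path followed from this saddle point at a DFT level; it assigned the saddle point to this reaction with a trained classifier; the energies, at B3LYP-D3/TZVP, are the set's own, and the bond orders and charges are ours, at B3LYP-D3(BJ)/def2-SVP on the set's geometries. The calculation gives a barrier of 66.5 kcal/mol in electronic energy at B3LYP-D3/TZVP in the gas phase (above the reactant as the data set optimised it on its own). Between the two sides it gives a reaction energy in electronic energy at B3LYP-D3/TZVP in the gas phase (between the molecules of the two sides, each as the data set optimised it on its own) that comes to -12.5 kcal/mol. For the back reaction it gives a reverse barrier in electronic energy at B3LYP-D3/TZVP in the gas phase (above the product as the data set optimised it on its own) that comes to 78.9 kcal/mol.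

The verdicts come item by item. On the position of the saddle point: the blind forecast that the transition state would be central holds: the saddle point is central. On the forming bond: the blind forecast of 2.15 Å for C4-C5 at the transition state was 0.21 Å too short. On the breaking bond: the forecast of 2.00 Å for N8-C4 was 0.28 Å too short. On the barrier: the blind forecast of 42.0 kcal/mol for the barrier in electronic energy at B3LYP-D3/TZVP in the gas phase (above the reactant as the data set optimised it on its own) was 24.5 kcal/mol too low.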